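Two aryl groups stand on the reacting atoms of `Brc1ccc([C:9](=[CH2:8])[N-:4][N+:7]#[C:3]c2ccccc2)cc1`: a para-bromophenyl ring on C9 and an unsubstituted phenyl ring on C3. The product is `Brc1ccc([C:9]2=[N:4][N:7]=[C:3](c3ccccc3)[CH2:8]2)cc1`. As drawn, from left to right, this step is a 1,5-electrocyclisation of an N-vinyl nitrile imine.

The reacting atoms of the reactant form an open chain of five: C8, C9, N4, N7 and C3. C8 is a methylene end, bearing two hydrogens and joined to C9 by a double bond. C9 carries the para-bromophenyl ring and is joined to N4 by a single bond. N4 bears a formal negative charge and no hydrogen. Its neighbour N7 bears a formal positive charge, and the molecule as a whole is neutral. N7 is joined to C3 by a triple bond, and C3 carries the phenyl ring. The two ends of the chain, C8 and C3, share no bond in the reactant.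

One bond forms in this step: C3-C8, the new bond between the methylene end and the carbon that bears the phenyl ring. No bond breaks as drawn. The other changes are changes of bond order along the chain. N4-C9 rises to a double bond. C9-C8 drops to a single bond. C3-N7 drops from a triple to a double bond.

What is new in the product is a ring of five atoms, closed by C3-C8, with no formal charge on either nitrogen. C3 and C9 each keep their aryl ring, and C8 keeps its two hydrogens.

In this class one molecule passes through the saddle point; level, geometries and harmonic frequencies: B3LYP-D3(BJ)/def2-SVP; an ideal gas, 298.15 K, 1 atm; barriers count from the reactant at its lowest located minimum. From electronic to Gibbs free energy a barrier adds three changes: zero-point energy, thermal enthalpy, and entropy times minus the temperature. This reaction's barrier: 16.1 kcal/mol in electronic energy, 17.9 kcal/mol in free energy; the correction is +1.8 kcal/mol. One molecule keeps its translation and nearly all its rotation: the entropy term alone comes to +3.1 kcal/mol. Over 99 counted reactions of the class: a median of +0.7 kcal/mol, -0.1 kcal/mol to +1.2 kcal/mol for four in five; here it lies over that range. Among these reactions a correction of +0.7 kcal/mol brought the electronic barrier to the one in free energy, within a margin of 0.8 kcal/mol, in at least four cases in five. Here: 16.1 kcal/mol plus 0.7 kcal/mol makes 16.8 kcal/mol, against 17.9 kcal/mol computed: 1.1 kcal/mol apart, outside the margin.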